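`COC(=O)[N-:2]/[N+:4](C)=[N:3]/C.FC(F)(F)[C:5]#[CH:6]>>COC(=O)[N:2]1[N:4](C)[N:3](C)[C:5](C(F)(F)F)=[CH:6]1`

`COC(=O)[N-:2]/[N+:4](C)=[N:3]/C.FC(F)[C:5]#[CH:6]>>COC(=O)[N:2]1[N:4](C)[N:3](C)[C:5](C(F)F)=[CH:6]1`

Taken from left to right as drawn, each of the two reactions is a 1,3-dipolar cycloaddition of an azimine to an alkyne.

The trifluoromethyl member and the difluoromethyl member start from the same azimine, a chain of three nitrogens. The end nitrogen N2 carries the negative charge and an ester group. The middle nitrogen N4 carries the positive charge and a methyl group. The other end, N3, carries a methyl group and is joined to N4 by a double bond. Beside the azimine on the left-hand side stands a terminal alkyne, with C5 and C6 joined by a triple bond and a hydrogen on C6. The right-hand side of each reaction is one molecule with a ring of five atoms: N2, N4, N3, C5 and C6. Two bonds are new there: N3-C5 and N2-C6. The N3-N4 double bond drops to a single bond. C5-C6 is a double bond on the right-hand side, in place of the triple bond. The charges on N2 and N4 are gone, and no link between two atoms is lost. The one group that changes is the one on C5: a trifluoromethyl group in the trifluoromethyl member, a difluoromethyl group in the difluoromethyl member. On the left-hand side it sits on the alkyne carbon C5. On the right-hand side it sits on the ring carbon C5, directly on an atom of the new bond N3-C5.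

The reaction energies compared are electronic ones, for the gas phase; reaction energies are ranked with their signs, the more negative being the lower, and not ranked at 1.0 kcal/mol or less apart; both reaction energies are defined alike: the difference between the separate, relaxed molecules of the two sides, with the left-hand side subtracted; the same structures, those optimised at B3LYP-D3(BJ)/def2-SVP, are used at both levels.

The reaction energies at B3LYP-D3(BJ)/def2-SVP are -71.1 kcal/mol (the trifluoromethyl member) and -69.9 kcal/mol (the difluoromethyl member), so that the trifluoromethyl member lies 1.2 kcal/mol lower.

The trifluoromethyl member has a reaction energy of -60.8 kcal/mol at B3LYP-D3(BJ)/def2-TZVP, the difluoromethyl member one of -59.4 kcal/mol; the two differ by 1.4 kcal/mol, with the trifluoromethyl member the lower.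

Subtracting the trifluoromethyl member's reaction energy from the difluoromethyl member's gives the energy of a formal exchange: the difluoromethyl member's reaction forwards, the trifluoromethyl member's backwards.

The shifts from B3LYP-D3(BJ)/def2-SVP to B3LYP-D3(BJ)/def2-TZVP are +10.3 kcal/mol (the trifluoromethyl member) and +10.5 kcal/mol (the difluoromethyl member); the difference was +1.2 kcal/mol and becomes +1.4 kcal/mol: a change of 0.2 kcal/mol.

For this class the count runs over 590 pairs, which draw on 390 reactions: the median sizes are 9.5 kcal/mol for the shift of a reaction energy and 1.1 kcal/mol for the change of a difference; in eight pairs out of ten the change stays at 1.8 kcal/mol or less; 463 pairs can be ranked at B3LYP-D3(BJ)/def2-SVP, and at B3LYP-D3(BJ)/def2-TZVP the ranking is unchanged in 425, reversed in none and lost, as too close, in 38; the pairs counted for the class include this pair.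

For a pair of the class that was not counted, no correction is applied: the difference at B3LYP-D3(BJ)/def2-SVP is taken over at B3LYP-D3(BJ)/def2-TZVP, and eight times out of ten that misses by 1.8 kcal/mol or less; the ranking is kept in 425 of 463 ranked pairs; single reaction energies are shifted at least twice as much, 9.5 kcal/mol against 1.1 kcal/mol in the median; what is measured is the change of level, not the error of either level.

In this pair the difference changes by 0.2 kcal/mol, within the rule's 1.8 kcal/mol; and the trifluoromethyl member keeps the lower reaction energy from B3LYP-D3(BJ)/def2-SVP to B3LYP-D3(BJ)/def2-TZVP.

How often such an estimate holds was counted on some computed cases of the class; for further cases it may hold less often.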